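In `O=[C:6]1[CH2:9][C@H:7](c2ccc(C(F)(F)F)cc2)[O:1]1` a four-membered ring holds O1, C6, C9 and C7. C6 bears the carbonyl oxygen, C9 is a methylene, and C7 bears one hydrogen and an aryl group. The second member, `O=[C:6]1[CH2:9][C@H:7](c2ccncc2)[O:1]1`, has the same ring with another aryl group on C7.

What must happen to this ring? The reaction as drawn is `O=[C:6]1[CH2:9][C@H:7](c2ccc(C(F)(F)F)cc2)[O:1]1>>O=[C:6]=[O:1].FC(F)(F)c1ccc([CH:7]=[CH2:9])cc1`. C9-C6 breaks and C7-O1 breaks. O1-C6 rises to a double bond in carbon dioxide, and C9-C7 rises to a double bond in the vinyl group on the aryl ring.

What is changed, and where? The group on C7 is 4-(trifluoromethyl)phenyl in one member and 4-pyridyl in the other. The varied ring stands directly on C7, an atom that loses its bond to O1. The difference itself lies further off, at the ring position opposite C7: a carbon bearing the trifluoromethyl group in one member, a ring nitrogen in the other.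

What should that do to the barrier? The forecaster reasoned that C7 would carry a partial positive charge at the transition state. It expected the attached ring to share that charge. The forecaster thought a full benzene ring could spread the charge reasonably well. The ring nitrogen was expected to resist the charge at the position that would bear the largest share of it. The forecaster concluded that the 4-pyridyl member should have the higher barrier, and it guessed a definite gap between the two.

Unless something else is named, an energy here is an electronic energy at ωB97M-V/def2-TZVP on geometries from B3LYP-D3(BJ)/def2-SVP in the gas phase, and a barrier is counted from the reactant at its lowest located minimum. The blind forecast that the 4-(trifluoromethyl)phenyl member would have the lower barrier holds: the barrier in electronic energy above the reactant at its lowest located minimum at ωB97M-V/def2-TZVP//B3LYP-D3(BJ)/def2-SVP in the gas phase for the 4-pyridyl member, 42.0 kcal/mol, is higher than that for the 4-(trifluoromethyl)phenyl member, 40.7 kcal/mol. As for the size of the gap, the blind forecast of 1.5 kcal/mol for the gap by which the 4-(trifluoromethyl)phenyl member would lie below the other, both barriers taken in electronic energy above the reactant at its lowest located minimum at ωB97M-V/def2-TZVP//B3LYP-D3(BJ)/def2-SVP in the gas phase, came out 0.2 kcal/mol too large, which counts as a hit. Placed side by side, the barrier in electronic energy above the reactant at its lowest located minimum at ωB97M-V/def2-TZVP//B3LYP-D3(BJ)/def2-SVP in the gas phase of the 4-(trifluoromethyl)phenyl member lies 1.3 kcal/mol below that of the 4-pyridyl member.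

How far has each breaking bond come at the transition state? Charges are IAO charges and bond orders are Wiberg bond orders in the IAO basis, at B3LYP-D3(BJ)/def2-SVP. The bond to ask about comes from the changed atom: C7-O1, set against C9-C6. In the calculation, C7-O1 is further along than C9-C6 at the transition state of the 4-(trifluoromethyl)phenyl member, and C7-O1 is further along than C9-C6 at the transition state of the 4-pyridyl member.

Where on the path do these structures stand? Here, the transition state is central in both members.

What do the bonds and the reacting atoms show across the pair? For the two saddle points, the two members are about the same in the mean share of their change in bond order that the two breaking bonds have made, the charge on C9, the charge on C7, the charge on O1, the charge on C6 and the synchronicity, all at the transition state.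

Where does the step end? It ends in carbon dioxide and the vinylarene, and the reaction energy in electronic energy between the separate, relaxed molecules of the two sides at ωB97M-V/def2-TZVP//B3LYP-D3(BJ)/def2-SVP in the gas phase for the 4-pyridyl member, -10.2 kcal/mol, and that for the 4-(trifluoromethyl)phenyl member, -10.1 kcal/mol, are about the same.

The level that supplied the geometries has its own pair of barriers: the barrier in electronic energy above the reactant at its lowest located minimum at B3LYP-D3(BJ)/def2-SVP in the gas phase for the 4-pyridyl member, 35.2 kcal/mol, is higher than that for the 4-(trifluoromethyl)phenyl member, 33.7 kcal/mol.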